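What happens to this molecule, and how high is the barrier on the way: `C=[CH:8][O:4][N:6](C)[C:7](N)=O>>C=[CH:8][N+:6](C)([O-:4])[C:7](N)=O`?

Start with the reacting atoms as drawn: N6 carries a methyl group and the urea carbon C7, which holds a carbonyl oxygen and an amino group, while O4 joins N6 to C8, and C8 carries one hydrogen and a double bond to a methylene end. This step is classed by the bonds that change in it: a carbon-nitrogen bond forms and a carbon-oxygen bond breaks; the other members are steps that start from one molecule, taken from two public data sets and computed anew, that share this pattern. Of a structure only the changing bonds, and which of them have an atom in common, decide on membership; 10 non-hydrogen atoms is the largest member's size.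

The reactant is a neutral urea with a vinyl group tied through O4 to the nitrogen N6: the chain of atoms runs from C8 over O4 to N6. The vinyl group changes its partner in this step: C8-O4 breaks, and N6-C8 forms. The atom common to these two bonds is C8, and their other ends, O4 and N6, are bonded to each other in the reactant. In the product, the new bond N6-C8 gives N6 a fourth neighbour and a formal positive charge, and O4, left with N6 as its one neighbour, bears a formal negative charge.

The two barriers are taken from the minimum at the reactant end of the path; one level serves throughout, B3LYP-D3(BJ)/def2-SVP, for geometries and harmonic frequencies too; free energies are for an ideal gas at 1 atm, 298.15 K; in this class one molecule passes through the saddle point. A Gibbs free energy of activation adds to the electronic barrier the changes in zero-point energy, thermal enthalpy and, times minus the temperature, entropy. This step's barrier: 57.3 kcal/mol in electronic energy, 56.8 kcal/mol in free energy; the correction is -0.5 kcal/mol. The class is counted over 111 steps: their median correction is -1.6 kcal/mol, and four in five of them fall between -2.4 kcal/mol and -0.5 kcal/mol; the step told here lies at the upper end of that range. The rule to carry over: electronic barrier less 1.6 kcal/mol gives the barrier in free energy, within 1.1 kcal/mol for at least four in five counted steps. Applied here the rule yields 55.7 kcal/mol, the calculation 56.8 kcal/mol; that leaves 1.1 kcal/mol, which is inside the margin.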